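`Brc1ccc(/[CH:7]=[CH:3]/[CH2:4][B:8]2OCCO2)cc1>>Brc1ccc([C@H:7]([CH:3]=[CH2:4])[B:8]2OCCO2)cc1` is the 4-bromophenyl member, and `Clc1ccccc1/[CH:7]=[CH:3]/[CH2:4][B:8]1OCCO1>>Clc1ccccc1[C@H:7]([CH:3]=[CH2:4])[B:8]1OCCO1` is the 2-chlorophenyl member. As drawn, from left to right, either reaction is a 1,3-borotropic shift of an allylboron compound. The single change between the two structures is the aryl group on C7: a 4-bromophenyl group in the 4-bromophenyl member and a 2-chlorophenyl group in the 2-chlorophenyl member. This group sits directly on C7, an atom at which a new bond forms. In the 4-bromophenyl member, the bromine stands on the ring carbon opposite the one bonded to C7. In the 2-chlorophenyl member, the chlorine stands on the ring carbon next to the one bonded to C7. Apart from this group, the two reactants are drawn alike. Each is an allylboron compound with a three-carbon chain: C7 carries the aryl group and is joined by a double bond to C3, and C3 is joined to the methylene carbon C4, which carries B8. B8 belongs to a five-membered ring with two oxygen atoms and two carbon atoms, and this ring is drawn unchanged on both sides. In both members, B8-C7 forms and B8-C4 breaks. C3-C7 drops to a single bond, and C4-C3 rises to a double bond. Each product has a terminal alkene made up of C3 and C4. C7 bears B8, the aryl group, C3 and a hydrogen, and is drawn as a stereocentre. The two barriers have the same kind of zero: the reactant at its lowest located minimum; one set of geometries, from B3LYP-D3(BJ)/def2-SVP, serves both kinds of energy, and the harmonic frequencies come from there too; which barrier is the lower is said only for gaps over 1.0 kcal/mol; the level and the medium stay the same throughout: B3LYP-D3(BJ)/def2-SVP, in the gas phase; for the free energies every molecule counts as an ideal gas at 1 atm and 298.15 K. For the 4-bromophenyl member the barrier in electronic energy is 42.0 kcal/mol, for the 2-chlorophenyl member it is 41.5 kcal/mol; with 0.5 kcal/mol between the two, the barriers are too close to call. The 4-bromophenyl member's barrier stands at 44.1 kcal/mol and the 2-chlorophenyl member's at 43.0 kcal/mol in free energy; between the two lies a gap of 1.1 kcal/mol, the 2-chlorophenyl member being the lower. With the change of the kind of energy the 4-bromophenyl member's barrier moves by +2.1 kcal/mol and the 2-chlorophenyl member's by +1.5 kcal/mol; with its sign, as the 2-chlorophenyl member's barrier less the 4-bromophenyl member's, the gap reads -0.5 kcal/mol and then -1.1 kcal/mol: a move of 0.6 kcal/mol. For the 130 pairs counted in this class, which 95 reactions make up, a barrier's move has a median size of 2.2 kcal/mol, a gap's move one of 0.5 kcal/mol, and eight of ten gaps move by no more than 0.9 kcal/mol; taken over the 88 pairs whose gap is called in electronic energy: the same order in free energy in 82, the other order in none, too close to call in 6; the class's count takes in this pair too. Where a further pair of the class comes in, the gap in electronic energy stands for the gap in free energy, give or take 0.9 kcal/mol in eight cases of ten; a barrier by itself moves by 2.2 kcal/mol in the median, at least twice as far as a gap (0.5 kcal/mol); these numbers are on the change of the kind of energy alone, not on how true the harmonic treatment is. The gap of this pair moves by 0.6 kcal/mol, which lies within the 0.9 kcal/mol that covers eight cases of ten; too close to call in electronic energy, the pair's order is called in free energy: the 2-chlorophenyl member has the lower barrier.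

How often such an estimate holds was counted on some computed cases of the class; for further cases it may hold less often.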